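`CC(=O)/[CH:2]=[N+:4](/C)[O-:3].FC(F)(F)OC[C:1]#[CH:5]`

I need C2-C5 and O3-C1 made, and `CC(=O)/[CH:2]=[N+:4](/C)[O-:3].FC(F)(F)OC[C:1]#[CH:5]>>CC(=O)[C@H:2]1[N:4](C)[O:3][C:1](COC(F)(F)F)=[CH:5]1` shows where each one goes. C2-N4 drops to a single bond. C1-C5 is a triple bond on the left and a double bond on the right.

The step drawn here, read from left to right, is a 1,3-dipolar cycloaddition of a nitrone to an alkyne.

I read the left side atom by atom. C2 carries the carbonyl group. N4 carries a methyl group and the positive charge. O3 carries the negative charge. C5 is the alkyne end with its hydrogen. C1 carries the methylene that leads to the trifluoromethoxy group. C2 joins C5, and O3 joins C1. The ring in the product has five atoms: C2, N4, O3, C1 and C5.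

Between the two sides lies the saddle point. There the reacting atoms form a ring of five atoms, and the carbonyl group on C2 is s-trans. I take that structure and the minima on both sides as optimised at B3LYP-D3(BJ)/def2-SVP. Every other level here is a single point on those geometries. The structures stay as they are.

So I have three questions. Which way does each change of level shift the barrier, and by how much? How high is the barrier at each level? What is the reaction energy at each level? I fix the convention now: unless the sentence names something else, read every energy as electronic energy at B3LYP-D3(BJ)/def2-SVP in the gas phase and every barrier as measured from the separated molecules.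

The shifts come first. I start with one functional and its two basis sets. In electronic energy in the gas phase, the change from B3LYP-D3(BJ)/def2-SVP to PBE0-D3(BJ)/def2-SVP//B3LYP-D3(BJ)/def2-SVP lowers the barrier, counted from the separated molecules, by 1.6 kcal/mol. Same functional, next basis set. In electronic energy in the gas phase, the change from B3LYP-D3(BJ)/def2-SVP to PBE0-D3(BJ)/def2-TZVP//B3LYP-D3(BJ)/def2-SVP raises the barrier, counted from the separated molecules, by 2.0 kcal/mol. Now I turn to the other functional and its def-style partner of the geometry's basis set. In electronic energy in the gas phase, the change from B3LYP-D3(BJ)/def2-SVP to ωB97X-D/def2-SVP//B3LYP-D3(BJ)/def2-SVP raises the barrier, counted from the separated molecules, by 2.1 kcal/mol. I keep that functional for its other basis set. In electronic energy in the gas phase, the change from B3LYP-D3(BJ)/def2-SVP to ωB97X-D/6-311+G(d,p)//B3LYP-D3(BJ)/def2-SVP raises the barrier, counted from the separated molecules, by 4.3 kcal/mol.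

Now the barriers themselves, in the same order. The calculation at the geometry's own level has a 5.2 kcal/mol barrier at B3LYP-D3(BJ)/def2-SVP in the gas phase, in electronic energy, above the separated molecules. The first single point gives a 3.6 kcal/mol barrier at PBE0-D3(BJ)/def2-SVP//B3LYP-D3(BJ)/def2-SVP in the gas phase, in electronic energy, above the separated molecules. The second gives a 7.2 kcal/mol barrier at PBE0-D3(BJ)/def2-TZVP//B3LYP-D3(BJ)/def2-SVP in the gas phase, in electronic energy, above the separated molecules. The third gives a 7.3 kcal/mol barrier at ωB97X-D/def2-SVP//B3LYP-D3(BJ)/def2-SVP in the gas phase, in electronic energy, above the separated molecules. The fourth gives a 9.5 kcal/mol barrier at ωB97X-D/6-311+G(d,p)//B3LYP-D3(BJ)/def2-SVP in the gas phase, in electronic energy, above the separated molecules.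

Last come the reaction energies, again in that order. The geometry's own level has a reaction energy of -50.0 kcal/mol at B3LYP-D3(BJ)/def2-SVP in the gas phase, in electronic energy, between the separate, relaxed molecules of the two sides. The first single point has a reaction energy of -57.4 kcal/mol at PBE0-D3(BJ)/def2-SVP//B3LYP-D3(BJ)/def2-SVP in the gas phase, in electronic energy, between the separate, relaxed molecules of the two sides. The second has a reaction energy of -52.3 kcal/mol at PBE0-D3(BJ)/def2-TZVP//B3LYP-D3(BJ)/def2-SVP in the gas phase, in electronic energy, between the separate, relaxed molecules of the two sides. The third has a reaction energy of -56.2 kcal/mol at ωB97X-D/def2-SVP//B3LYP-D3(BJ)/def2-SVP in the gas phase, in electronic energy, between the separate, relaxed molecules of the two sides. The fourth has a reaction energy of -51.0 kcal/mol at ωB97X-D/6-311+G(d,p)//B3LYP-D3(BJ)/def2-SVP in the gas phase, in electronic energy, between the separate, relaxed molecules of the two sides.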